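The two reactants, `C/[N:6]=[C:4](/C)[C:1](=O)[N:9](C)C` and `C/[N:6]=[C:4](/C)[C:1](=O)[NH:9]C`, share one reacting core. The imine nitrogen N6 carries a methyl group and is doubly bonded to C4, which bears a methyl group of its own. C4 is bonded to the carbonyl carbon C1, and C1 holds the amide nitrogen N9. The one change sits on N9: besides the methyl group that both members have, N9 carries a second methyl group in the methyl member and a hydrogen in the hydrogen member. N9 is itself a reacting atom. As drawn in `C/[N:6]=[C:4](/C)[C:1](=O)[N:9](C)C>>C[N:6]1[C:1](=O)[C:4]1(C)[N:9](C)C`, N9-C1 breaks, N9-C4 forms and C1-N6 closes a ring of three atoms, N6, C1 and C4. The four reacting atoms make up a ring of four at the saddle point.

The forecaster pictured N9 as an internal nucleophile that would bridge C1 and C4 with its electron pair. It reasoned that such a bridging nitrogen should gain from whatever gives it electron density, and that a methyl group on nitrogen should give it where a hydrogen would not. The forecaster thought that a dimethylamino group next to the substituted C4 would count against this, and that the tertiary amide might give up something extra when its bond to C1 is lost. The forecaster judged the donor effect to be the stronger one, so the methyl member was expected to have the lower barrier by a moderate margin.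

For the energies, barriers are counted from the reactant as the data set optimised it on its own; unless something else is named they are given in electronic energy, in the gas phase, at B3LYP-D3/TZVP. The energies are the RGD1 data set's own, at B3LYP-D3/TZVP; the set assigned each saddle point to its reaction with a trained classifier and reports no path followed from any of them at a DFT level; bond orders and charges are ours, at B3LYP-D3(BJ)/def2-SVP on the data set's geometries. On the direction of the effect: the blind forecast that the methyl member would have the lower barrier holds: the barrier in electronic energy at B3LYP-D3/TZVP in the gas phase (above the reactant as the data set optimised it on its own) for the methyl member, 87.4 kcal/mol, is lower than that for the hydrogen member, 93.4 kcal/mol. The calculation gives the difference directly: the barrier in electronic energy at B3LYP-D3/TZVP in the gas phase (above the reactant as the data set optimised it on its own) of the methyl member lies 6.0 kcal/mol below that of the hydrogen member. On its size: the blind forecast of 2.0 kcal/mol for the gap by which the methyl member would lie below the other, both barriers taken in electronic energy at B3LYP-D3/TZVP in the gas phase (above the reactant as the data set optimised it on its own), came out 4.0 kcal/mol too small.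

The two saddle points are now set side by side. N9 is the changed atom, and its new bond comes up for inspection: N9-C4 at the transition state of the hydrogen member, 1.65 Å, and that bond at the transition state of the methyl member, 1.67 Å, are about the same. For the bond that N9 gives up, N9-C1 at the transition state of the hydrogen member, 2.07 Å, is longer than that bond at the transition state of the methyl member, 1.92 Å. For the ring-closing bond, C1-N6 at the transition state of the hydrogen member, 2.15 Å, is longer than that bond at the transition state of the methyl member, 1.91 Å.

How far each bond has changed needs a convention: charges are IAO charges and bond orders are Wiberg bond orders in the IAO basis, at B3LYP-D3(BJ)/def2-SVP on the data set's geometries. Within the methyl member, at the transition state of the methyl member, N9-C4 is further along than C1-N6, and at the transition state of the methyl member, N9-C1 is further along than C1-N6. Within the hydrogen member, at the transition state of the hydrogen member, C1-N6 is less advanced than N9-C4, and at the transition state of the hydrogen member, C1-N6 is less advanced than N9-C1. As to position, the transition state is central in both members. On the product side the calculation finds that the reaction energy in electronic energy at B3LYP-D3/TZVP in the gas phase (between the molecules of the two sides, each as the data set optimised it on its own) for the hydrogen member, 39.4 kcal/mol, is higher than that for the methyl member, 32.2 kcal/mol.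

The charges on the reacting atoms remain. On the changed atom itself, the charge on N9 at the transition state of the hydrogen member, -0.43 e, is more negative than that at the transition state of the methyl member, -0.24 e. On the ring-closing nitrogen, the charge on N6 at the transition state of the methyl member, -0.46 e, is more positive than that at the transition state of the hydrogen member, -0.53 e. Which charge on the carbonyl carbon goes with the lower barrier?

In this pair the lower barrier in electronic energy at B3LYP-D3/TZVP in the gas phase goes with the less positive charge on C1 at the transition state.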